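A: Start from `C[N:4]([CH:2]=[CH2:1])[N:9](C)[NH2:7]`. N4 carries a methyl group and the vinyl group C2=C1. Its neighbour N9 carries a methyl group too, and the terminal amino nitrogen N7, which holds H7.
B: And the products are `[H]/[N:7]=[N:9]\C` and `[CH3:1]/[CH:2]=[N:4]\C`. Which bonds have to change to get there?
A: H7 leaves N7 for the vinyl terminus: N7-H7 breaks and C1-H7 forms. Between the two methylated nitrogens, N9-N4 breaks. N9-N7 rises to a double bond, N4-C2 rises to a double bond, and C2-C1 drops to a single bond.
B: Count the atoms involved.
A: C1, C2, N4, N9, N7, H7. At the saddle point the reacting atoms form a ring of six atoms.
B: Where do the geometries come from?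
A: The saddle point and the minima on both sides were optimised at B3LYP-D3(BJ)/def2-SVP in the gas phase. The other levels are single points on those structures.
B: Then two things are open. How does the barrier differ from level to level? And how high is it at each of them? State the convention before any energy.
A: Here it is: what follows is electronic energy at B3LYP-D3(BJ)/def2-SVP in the gas phase wherever nothing else is named, with each barrier counted from the minimum at the reactant end of the path.
B: Shifts before barriers, please. Begin with the level whose name differs only by the dispersion term.
A: For that one, going from B3LYP-D3(BJ)/def2-SVP to B3LYP/def2-SVP//B3LYP-D3(BJ)/def2-SVP, in electronic energy in the gas phase, raises the barrier, counted from the minimum at the reactant end of the path, by 1.4 kcal/mol.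
B: And the remaining level, with another functional and another basis set in its name?
A: There, going from B3LYP-D3(BJ)/def2-SVP to M06-2X/def2-TZVP//B3LYP-D3(BJ)/def2-SVP, in electronic energy in the gas phase, raises the barrier, counted from the minimum at the reactant end of the path, by 7.4 kcal/mol.
B: Now the barriers themselves, in the same order.
A: For the hydrogen transfer with cleavage of the nitrogen-nitrogen bond, keeping the structures of the saddle point and of the minima on both sides as B3LYP-D3(BJ)/def2-SVP gave them, the barrier in electronic energy above the minimum at the reactant end of the path in the gas phase is 32.2 kcal/mol at B3LYP-D3(BJ)/def2-SVP, 33.6 kcal/mol at B3LYP/def2-SVP and 39.6 kcal/mol at M06-2X/def2-TZVP.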